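How can I tell, from the drawings alone, what happens when the substrate meets the acetyl dimethylaminopyridinium and the isobutyrate?

Let us go slowly and begin with the drawn structures: `O=C(O)[C@@H](CCCO)[C@H](C(=O)O)[OH:5].CN(C)c1cc[n+:8]([C:7](C)=O)cc1.CC(C)[C:4](=O)[O-:2]>>C[C:7](=O)[O:5][C@@H](C(=O)O)[C@H](CCCO)C(=O)O.CC(C)[C:4](=O)[OH:2].CN(C)c1cc[n:8]cc1`. In the substrate, O5 is a hydroxyl oxygen bearing H5, on a carbon that also carries a carboxylic acid group. In the acetyl dimethylaminopyridinium, the acetyl carbon C7 is bonded to the ring nitrogen N8, which bears the positive charge. In the isobutyrate, O2 bears the negative charge and is bonded to C4. On the right of the arrow, O5-C7 and H5-O2 have formed, while C7-N8 and O5-H5 have broken. The change drawn is an acyl transfer from an acyl pyridinium ion to an alcohol, with a carboxylate taking the proton.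

Now reason as somebody would with only these drawings. The forecaster had the drawings, the changing bonds, the method and the questions, and no number. The forecaster reasoned that the acetyl carbon would be strongly electrophilic on its cationic ring. It expected the dimethylamino group to moderate this. It thought the neighbouring carboxylic acid group would make the hydroxyl proton more acidic and the oxygen somewhat less nucleophilic. The forecaster reasoned that a carboxylate in the gas phase would be a very strong base. The forecaster expected the main cost to come from giving up a compact ion pair held by strong attraction. Reaching the transition state should mean moving the carboxylate partly away from the acyl carbon and reorganizing the charges. The forecaster inferred its barrier from that cost. It expected O5-C7 to be long yet well advanced at the saddle point because C7 would be pyramidalizing. It expected O5-H5 to be clearly stretched, with the proton shared and somewhat past a normal hydroxyl length toward the carboxylate.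

Let us turn to the numbers. For these, barriers are counted from the minimum at the start of the path, in gas-phase electronic energy; in that minimum the molecules lie together as one complex. Geometries and energies rest on OrbMol v2, which is a neural network potential. The potential aims to copy ωB97M-V with def2-TZVPD. The electronic energies were corrected by a small network taught on related steps at the potential's target DFT level. The calculation finds a barrier of 14.2 kcal/mol. The blind guess of 12.0 kcal/mol for the barrier ended up 2.2 kcal/mol too low. Next comes a -8.7 kcal/mol reaction energy between the path's two minima, where the products lie together as one complex. A single conformer and arrangement of the partners was followed, and a lower one may exist.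

For the bonds, one definition helps: the bond orders are Wiberg's, by GFN2-xTB. Take O5-C7, which joins the hydroxyl oxygen to the acetyl carbon. The optimised structures have O5-C7 at 1.37 Å at the path's product end and an O5-C7 distance of 2.01 Å in the transition structure. The forecast of 1.75 Å for O5-C7 proved 0.26 Å too short. The same bond carries a bond order of 0.30 for O5-C7.

The bond to the ring nitrogen, C7-N8, shows C7-N8 at 1.46 Å in the path's first minimum and a C7-N8 distance of 1.51 Å at the saddle point. Alongside stands a bond order of 0.84 for C7-N8. On the isobutyrate side, H5-O2 comes to an H5-O2 distance of 1.09 Å in the transition structure and an H5-O2 distance of 0.98 Å at the path's end. The computed structure gives it a bond order of 0.59 for H5-O2 at the saddle, and the neighbouring C4-O2 has a bond order of 1.29 for C4-O2.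

That leaves the hydroxyl bond, O5-H5, which carries a bond order of 0.22 for O5-H5. Its distances are an O5-H5 distance of 0.99 Å at the start of the path and an O5-H5 distance of 1.38 Å in the transition structure. The forecast of 1.20 Å for O5-H5 was 0.18 Å too short. The electronic energies hold no zero-point energy, and a hydrogen moves in this step. Not drawn is a hydrogen bond at all three points, from a hydroxyl hydrogen that stays on its atom to an oxygen (one bond from C4). Not drawn is a hydrogen bond at the end, from the former H5 to a hydroxyl oxygen (four bonds from O5). The path ends with the pyridine off the carbon, and a shallow adduct in between cannot be ruled out at the reference level.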